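Which bonds have to be made and broken in `CC(C)[C:1](=O)[CH2:6][C:4](=O)[CH3:5]>>CC(C)[C:1](=O)[CH3:5].O=[C:4]=[CH2:6]`? C5-C1 forms, C6-C1 breaks and C5-C4 breaks. C6-C4 rises to a double bond.

Which atom is which? In the reactant, C1 and C4 are the two carbonyl carbons, C6 is the methylene carbon between them, and C5 is the methyl carbon on C4. C1 also carries the isopropyl group. In the products, C5 stands on C1, in `CC(=O)C(C)C`, and C6 and C4 have left as `C=C=O`.

Where do these changes meet? All of them belong to the same step, and at the saddle point the reacting atoms C1, C6, C4 and C5 form a ring of four atoms. The saddle point and the minima on both sides of it were optimised at B3LYP-D3(BJ)/def2-SVP. Every other level here is a single point on those structures.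

How high is this saddle point, and how far does the number differ from level to level? Energies are given in electronic energy at B3LYP-D3(BJ)/def2-SVP in the gas phase, unless something else is named, and a barrier is counted from the minimum at the reactant end of the path.

What does leaving the geometry's own level do to the barrier? Take M06-2X/def2-TZVP as the next name on the list of levels: going from B3LYP-D3(BJ)/def2-SVP to M06-2X/def2-TZVP//B3LYP-D3(BJ)/def2-SVP, in electronic energy in the gas phase, moves the barrier, counted from the minimum at the reactant end of the path, by 0.7 kcal/mol, which counts as about the same. The same question goes to ωB97M-V/def2-TZVP, and here going from B3LYP-D3(BJ)/def2-SVP to ωB97M-V/def2-TZVP//B3LYP-D3(BJ)/def2-SVP, in electronic energy in the gas phase, raises the barrier, counted from the minimum at the reactant end of the path, by 1.4 kcal/mol.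

With the shifts settled, how high is the barrier itself at each level, taken in the same order? Keeping the structures of the saddle point and of the minima on both sides as B3LYP-D3(BJ)/def2-SVP gave them, the barrier in electronic energy above the minimum at the reactant end of the path in the gas phase is 88.4 kcal/mol at B3LYP-D3(BJ)/def2-SVP, 89.1 kcal/mol at M06-2X/def2-TZVP and 89.8 kcal/mol at ωB97M-V/def2-TZVP.

One question remains, and it concerns the two ends of the path: what separates the reactant `CC(=O)CC(=O)C(C)C` from its products? The step from one end to the other carries a reaction energy of 22.9 kcal/mol in electronic energy between the minima at the two ends of the path at B3LYP-D3(BJ)/def2-SVP in the gas phase. The next level brings a reaction energy of 21.5 kcal/mol in electronic energy between the minima at the two ends of the path at M06-2X/def2-TZVP//B3LYP-D3(BJ)/def2-SVP in the gas phase. The remaining one gives a reaction energy of 22.3 kcal/mol in electronic energy between the minima at the two ends of the path at ωB97M-V/def2-TZVP//B3LYP-D3(BJ)/def2-SVP in the gas phase.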